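Read off the drawing, `CO[C:9]#[CH:6].C1CC1O[BH:5]OC1CC1>>CO[C:9](=[CH2:6])[B:5](OC1CC1)OC1CC1` places a methoxy group on C9 of the alkyne `[CH:6]#[C:9]OC`, one hydrogen on its other carbon C6, and two cyclopropyloxy groups and H5 on B5 of the borane `[BH:5](OC1CC1)OC1CC1`. The step drawn here, read from left to right, is a hydroboration of an alkyne by a free monomeric borane, boron and hydrogen adding to one side over four centres. Each cyclopropyloxy group joins B5 through its oxygen to a three-membered ring. B5 has three neighbours as drawn: those two oxygen atoms and H5. C9 and C6 are joined by a triple bond, and each has one further neighbour, the methoxy oxygen on C9 and the hydrogen on C6. On the drawing, the B5-H5 bond breaks, the C6-H5 bond forms and the C9-B5 bond forms, the boron arriving on the carbon that bears the methoxy group. The C9-C6 triple bond of the alkyne is drawn as a double bond in the product `[CH2:6]=[C:9](OC)[B:5](OC1CC1)OC1CC1`. In that product, C6 is a methylene end bearing two hydrogens, the former H5 among them, and C9 bears the methoxy oxygen and B5. The two barriers told here count from the separated molecules; in this class two molecules meet at the saddle point; all at B3LYP-D3(BJ)/def2-SVP in the gas phase, the geometries and harmonic frequencies too. A barrier with zero-point energy is the electronic barrier plus the change in the energy that vibrations retain at absolute zero. For this step the calculation gives 26.7 kcal/mol in electronic energy and 26.9 kcal/mol with zero-point energy: its correction is +0.2 kcal/mol. 76 of this class's steps give a median correction of +1.8 kcal/mol; their middle four fifths span +0.1 kcal/mol to +2.2 kcal/mol; the step told here lies inside that range. The rule to carry over: electronic barrier plus 1.8 kcal/mol gives the barrier with zero-point energy, within 1.7 kcal/mol for at least four in five counted steps. Tried on this step: 26.7 kcal/mol and 1.8 kcal/mol add up to 28.5 kcal/mol; the calculation gives 26.9 kcal/mol: 1.6 kcal/mol off, inside the margin.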